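`Fc1cc(F)cc([C:7]2(c3cc(F)cc(F)c3)[N:3]=[N:4][CH2:8][S:1]2)c1`

C8-N4 and N3-C7 are the two bonds that have to break in `Fc1cc(F)cc([C:7]2(c3cc(F)cc(F)c3)[N:3]=[N:4][CH2:8][S:1]2)c1>>Fc1cc(F)cc([C-:7](c2cc(F)cc(F)c2)[S+:1]=[CH2:8])c1.[N:3]#[N:4]`, and no pair of atoms that stands unbonded in the reactant becomes bonded in the products.

The step drawn here, read from left to right, is a loss of dinitrogen from a 2,5-dihydro-1,3,4-thiadiazole to a reactive thiocarbonyl ylide, which goes on to a thiirane in the Barton-Kellogg olefination.

What does the reactant look like? The molecule `Fc1cc(F)cc([C:7]2(c3cc(F)cc(F)c3)[N:3]=[N:4][CH2:8][S:1]2)c1` holds a ring of five atoms, which runs from C7 to N3, on to N4, C8 and S1, and back to C7. A double bond joins N3 and N4, and S1 links the two ring carbons. The molecule carries no formal charge.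

What sits at the reacting atoms? C7 is a quaternary carbon. Besides N3 and S1, it bears two aryl rings, each with fluorine at both positions meta to C7. C8 is a methylene carbon with two hydrogens, bonded to N4 and S1. Neither N3 nor N4 bears a hydrogen, and S1 has no substituent outside the ring.

What is new in the products? The five-membered ring is gone. N3 and N4 leave as dinitrogen, `N#N`, with a triple bond between them. The other product, `[CH2:8]=[S+:1][C-:7](c1cc(F)cc(F)c1)c1cc(F)cc(F)c1`, is an open chain in which C8-S1 rises to a double bond and C8 forms a methylene end. S1 now bears a formal positive charge and C7 a formal negative charge, which leaves this product neutral overall.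

Barriers from the reactant at its lowest located minimum, in electronic energy, in the gas phase, on geometries optimised at B3LYP-D3(BJ)/def2-SVP.

From M06-2X/def2-TZVP to ωB97M-V/def2-TZVP this step's barrier goes from 22.4 kcal/mol to 24.9 kcal/mol: by +2.5 kcal/mol. The median move among 36 steps of its class computed alike is +1.8 kcal/mol; eight of ten moves range from +1.2 kcal/mol to +2.5 kcal/mol: this step lies at the upper edge of that span. The barrier at ωB97M-V/def2-TZVP of a next step computed alike is estimated by its barrier at M06-2X/def2-TZVP with the class's median added, give or take 0.7 kcal/mol: the sum lay that near in eight of ten or more of the steps counted. Before anything is added, this step's two barriers stand 2.5 kcal/mol apart; the median puts the sum at 24.2 kcal/mol, a distance of 0.7 kcal/mol: within the allowance. This step is itself among the 36 steps counted.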